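`C[C:3](=[O:5])[CH:6]=[C:8]=[O:2].FC(F)(F)[C:9]#[CH:7]>>C[c:3]1[o:5][cH:7][c:9](C(F)(F)F)[c:8](=[O:2])[cH:6]1`

`C[C:3](=[O:5])[CH:6]=[C:8]=[O:2].c1coc([C:9]#[CH:7])c1>>C[c:3]1[o:5][cH:7][c:9](-c2ccco2)[c:8](=[O:2])[cH:6]1`

The two reactions drawn here belong to one class: read from left to right, each is a [4+2] cycloaddition of an alpha-oxoketene with an alkyne to a 4H-pyran-4-one.

The single change between the two structures lies on C9 of the alkyne: the trifluoromethyl member carries a trifluoromethyl group there, and the 2-furyl member carries a furan ring, attached through the ring carbon next to the furan oxygen. The other alkyne carbon, C7, bears a hydrogen in both members. The partner is the same alpha-oxoketene in both: C3 bears a methyl group and is double-bonded to O5, and it is joined through the carbon C6, which bears a hydrogen, to the ketene carbon C8, which holds O2. In both members, two bonds form, O5-C7 and C8-C9, and none breaks. O5-C3 drops to a single bond, as does C6-C8; C3-C6 rises to a double bond, and the triple bond C7-C9 becomes a double bond. The changed group thus sits directly on C9, an atom that gains a bond. Each product has a six-membered ring running O5, C3, C6, C8, C9, C7. C3 keeps its methyl group, C8 holds O2 as a carbonyl oxygen, and C9 bears the trifluoromethyl group or the 2-furyl group.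

The two barriers have one kind of zero: the separated molecules; each structure is optimised at B3LYP-D3(BJ)/def2-SVP, and the harmonic frequencies are computed on it at the same level; no lower barrier is named where the two lie within 1.0 kcal/mol; every barrier below is computed at B3LYP-D3(BJ)/def2-SVP in the gas phase; to get the zero-point-corrected energy, the harmonic vibrations' zero-point energy is added to the electronic energy.

In electronic energy one finds a barrier of 13.8 kcal/mol for the trifluoromethyl member and of 16.3 kcal/mol for the 2-furyl member: the trifluoromethyl member has the lower one, by 2.5 kcal/mol.

In the zero-point-corrected energy the calculation gives 14.7 kcal/mol for the trifluoromethyl member and 17.3 kcal/mol for the 2-furyl member; the trifluoromethyl member's is the lower by 2.6 kcal/mol.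

Between electronic energy and the zero-point-corrected energy the two barriers move by +0.9 kcal/mol (the trifluoromethyl member) and +1.0 kcal/mol (the 2-furyl member); the gap, the 2-furyl member's barrier less the trifluoromethyl member's, goes from +2.5 kcal/mol to +2.6 kcal/mol: a move of 0.1 kcal/mol.

Taking the counted pairs of the class together, 299 pairs of 216 reactions, a gap moves by 0.1 kcal/mol in the median where a barrier moves by 1.0 kcal/mol (sizes alone), and by 0.2 kcal/mol or less in eight pairs of ten; the order that is called in electronic energy, in 196 pairs, stands in the zero-point-corrected energy in 194, is turned round in none and is too close to call in 2; the count holds this pair too.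

As for a further pair of this class, carry the gap over from electronic energy to the zero-point-corrected energy unchanged and allow 0.2 kcal/mol, which covers eight cases of ten; a barrier by itself moves by 1.0 kcal/mol in the median, at least twice as far as a gap (0.1 kcal/mol); how true the harmonic treatment is lies outside these numbers.

This pair's gap moves by 0.1 kcal/mol, within the 0.2 kcal/mol that eight of ten keep; and the order stands: the lower barrier is the trifluoromethyl member's in electronic energy and in the zero-point-corrected energy.

How often such an estimate holds was counted on some computed cases of the class; for further cases it may hold less often.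

Outside that comparison, on the same geometries, the more reliable ωB97M-V/def2-TZVP gives electronic barriers of 21.4 kcal/mol for the trifluoromethyl member and 24.0 kcal/mol for the 2-furyl member.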